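`C/[N:3]=[N+:2](\C)[N-:4]C(=O)C(F)(F)F.c1cc([C:9]#[CH:6])co1>>C[N:3]1[N:2](C)[N:4](C(=O)C(F)(F)F)[CH:6]=[C:9]1c1ccoc1`

`CC(=O)[N-:4]/[N+:2](C)=[N:3]/C.c1cc([C:9]#[CH:6])co1>>CC(=O)[N:4]1[N:2](C)[N:3](C)[C:9](c2ccoc2)=[CH:6]1`

The pair shown is made of two reactions of a single class: each time, from left to right as drawn, a 1,3-dipolar cycloaddition of an azimine to an alkyne.

Same in both reactions: the alkyne, a furan ring bearing an ethynyl group, with C9 attached to the ring and C6 the terminal carbon carrying hydrogen. Also shared is the azimine chain: N3 doubly bonded to N2, N2 joined to N4, a methyl group on N3, another on N2, a formal plus on N2 and a formal minus on N4. The left-hand side of the trifluoroacetyl member is that alkyne plus the azimine with a trifluoroacetyl group on N4; the left-hand side of the acetyl member is the alkyne plus the azimine with an acetyl group on N4. The right-hand side of each is one molecule, an uncharged five-membered ring running N3, N2, N4, C6, C9. New on the right-hand side of both: N3-C9 and N4-C6, the two bonds that form and close the ring. No bond is drawn as breaking. N3-N2 drops to a single bond and C9-C6 drops to a double bond. The changed group is the one on N4, so it sits on an atom whose bonds change, with its carbonyl carbon directly attached to N4 on both sides of each reaction. The change itself lies one carbon out from that carbonyl: three fluorines on the terminal carbon in the trifluoroacetyl member, three hydrogens there in the acetyl member.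

Reaction energies are ranked with their signs, the more negative being the lower, and not ranked at 1.0 kcal/mol or less apart; the same structures, those optimised at B3LYP-D3(BJ)/def2-SVP, are used at both levels; gas phase and electronic energy are common to the four reaction energies; for both members the reaction energy is taken between the separate, relaxed molecules of the two sides, right-hand side less left-hand side.

The trifluoroacetyl member's reaction energy at B3LYP/def2-SVP amounts to -56.6 kcal/mol, the acetyl member's to -59.9 kcal/mol; the acetyl member's reaction energy is the lower of the two, by 3.3 kcal/mol.

The reaction energies at B3LYP-D3(BJ)/def2-SVP are -65.1 kcal/mol (the trifluoroacetyl member) and -68.5 kcal/mol (the acetyl member): the acetyl member is lower in reaction energy by 3.4 kcal/mol.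

On paper, the acetyl member's reaction forwards and the trifluoroacetyl member's backwards add up to an exchange, whose energy is the acetyl member's reaction energy less the trifluoroacetyl member's.

The shifts from B3LYP/def2-SVP to B3LYP-D3(BJ)/def2-SVP are -8.5 kcal/mol (the trifluoroacetyl member) and -8.6 kcal/mol (the acetyl member); the difference was -3.3 kcal/mol and becomes -3.4 kcal/mol: a change of 0.1 kcal/mol.

The count for this class covers 590 pairs built from 390 reactions: a reaction energy shifts by 8.0 kcal/mol in the median, a difference by 0.5 kcal/mol (sizes only); eight in ten differences change by 0.9 kcal/mol at most; of 477 pairs with a lower member at B3LYP/def2-SVP, that member is still the lower at B3LYP-D3(BJ)/def2-SVP in 439, the other one in none, and the call is too close in 38; this pair is one of the pairs counted for the class.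

Given a further pair from this class, no correction is applied: the difference at B3LYP/def2-SVP is taken over at B3LYP-D3(BJ)/def2-SVP, and eight times out of ten that misses by 0.9 kcal/mol or less; of the 477 ranked pairs the ranking survives in 439; for a single reaction energy the median shift is 8.0 kcal/mol: at least twice a difference's 0.5 kcal/mol; the 0.9 kcal/mol reflects how the differences scatter, not how accurate either level is.

This pair's own difference changes by 0.1 kcal/mol between the two settings, within the rule's 0.9 kcal/mol; the acetyl member stays the lower member, at B3LYP/def2-SVP and at B3LYP-D3(BJ)/def2-SVP.

How often such an estimate holds was counted on some computed cases of the class; for further cases it may hold less often.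

On the same geometries the more reliable ωB97M-V/def2-TZVP gives reaction energies of -62.2 kcal/mol for the trifluoroacetyl member and -66.7 kcal/mol for the acetyl member.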